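The structures in view are `C1CC[C@H](N1CC)CNC(c1[c:2](c(cc(c1)Br)Br)[O-:9])=O.C[CH2:7][Br:5]>>[C@H]1(CCCN1CC)CNC(=O)c1[c:2]([O:9][CH2:7]C)c(cc(c1)Br)Br.[Br-:5]`. The forecaster reasoned that O9 should attack C7 from the back and that Br5 should leave on the opposite side. The forecaster judged this oxygen a poor nucleophile for an anion, and it reasoned that its charge should be spread into the ring. The two ring bromines and the amide carbonyl should reduce that charge further, and the amide hydrogen should hold it back through an internal contact with O9. Attack should partly weaken that stabilisation. The forecaster expected attraction between ion and dipole to lower the electronic energy of the approaching pair, but it reasoned that a stabilised oxide should have to climb from there. The electronic transition state should lie above the separated reactants, and bringing two species together at standard pressure should add a cost in free energy. The forecaster inferred a step mildly exothermic or near balance, and it concluded that the transition state should be not strongly early. The breaking C7-Br5 bond should be clearly stretched there, and the forming O9-C7 bond should remain long.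

In the substrate, O9 is bonded to the ring carbon C2 and carries the formal negative charge. The two ring neighbours of C2 carry a bromine and the amide carbonyl, and the amide nitrogen is linked through a methylene group to a ring of five atoms that holds a tertiary nitrogen. C7 is the methylene carbon of the bromoethane and bears Br5. In the drawn product, O9-C7 is a new bond, C7-Br5 is lost, and bromide stands apart as an anion. The step is a substitution of halide by an aryloxide.

Both geometries and energies stem from the neural network potential OrbMol v2. Values are gas-phase free energy (Grimme's treatment of low modes, 298 K, 1 atm), counted from the separated molecules, if nothing else is said. How high is the climb? The calculation yields a barrier that comes to 23.5 kcal/mol. The blind forecast of 21.0 kcal/mol for the barrier lies 2.5 kcal/mol under the calculated value. For the balance of the step, the two sides differ by a reaction energy that comes to 12.3 kcal/mol between the separated, relaxed molecules of both sides. At this level, and counted this way, the step is uphill, so the forecaster's guess of mildly exothermic or near balance was too low. The path was followed from a single starting conformer.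

Next comes the structure of the saddle point. GFN2-xTB yielded charges and Wiberg bond orders. The transition state shows a bond order of 0.35 for O9-C7 at the saddle point beside a bond order of 0.47 for C7-Br5. For the link between O9 and the ring, the transition state has a bond order of 1.27 for C2-O9. On the two partners, the substrate has given up charge at the saddle point, and the bromoethane has taken up charge at the transition state.

Now the distances. The bromoethane has C7-Br5 at 1.97 Å in the path's first minimum. The saddle point shows C7-Br5 measuring 2.55 Å at the saddle point. The forecast of 2.40 Å for C7-Br5 is 0.15 Å shorter than the calculated value. The ether product has O9-C7 of length 1.47 Å at the path's end. The saddle point has O9-C7 of length 1.97 Å at the saddle. The guess of 2.02 Å for O9-C7 is 0.05 Å longer than the calculated value. The potential was trained to match ωB97M-V with def2-TZVPD. The uphill reaction energy belongs to the gas phase, where nothing solvates the small halide ion; in a polar solvent such an alkylation as a rule runs downhill.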